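How do these two molecules join into one ring, and how high is the barrier on the way there?

Start at the reactant end of the path, with the two partners exactly as drawn: `c1ccc([N+:1](=[CH2:8])[O-:7])cc1.C1CC[C:9](=[S:5])C1>>c1ccc([N:1]2[CH2:8][S:5][C:9]3(CCCC3)[O:7]2)cc1`. The partner on the left is `[CH2:8]=[N+:1]([O-:7])c1ccccc1`. Its nitrogen N1 carries a phenyl ring, a double bond to the methylene carbon C8 and a single bond to O7; N1 bears the positive formal charge and O7 the negative one. C8, N1 and O7 make up a chain of three atoms, with C8 and O7 at its ends. The partner on the right is `[S:5]=[C:9]1CCCC1`, a five-membered carbon ring in which C9 holds a double bond to S5. As drawn, from left to right, this step is a 1,3-dipolar cycloaddition of a nitrone to a thiocarbonyl group.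

Now compare the two sides of the drawing. The ring on the right side is `c1ccc([N:1]2[CH2:8][S:5][C:9]3(CCCC3)[O:7]2)cc1`, and it holds two new bonds: C8-S5 forms and O7-C9 forms. C8-N1 drops to a single bond, and S5-C9 drops to a single bond. The new ring runs N1, C8, S5, C9, O7 and back to N1, five atoms in all, and C9 belongs to this ring and to the old carbon ring. The phenyl ring stands on N1 on both sides of the drawing.

Two conventions hold for everything that comes next. Unless something else is named, barriers are counted from the complex of the two partners and given in electronic energy, in the gas phase, at B3LYP-D3(BJ)/def2-SVP. As for the bonds, by bond order is meant the Wiberg bond order in the IAO basis.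

Keep your eye on two atom pairs, C8 with S5 and O7 with C9. In the calculation, at 2% of the stretch of the path in which the bonds change, the electronic energy at B3LYP-D3(BJ)/def2-SVP in the gas phase is 1.0 kcal/mol above the complex of the two partners, with C8-S5 at 2.90 Å (bond order 0.08), O7-C9 at 2.56 Å (0.09).

Now to the height you asked about. Where does the transition state lie? The transition state lies at 46% of the stretch of the path in which the bonds change. The climb to that point comes out as a barrier of 4.4 kcal/mol above the complex of the two partners, in electronic energy at B3LYP-D3(BJ)/def2-SVP in the gas phase. The same saddle point also carries a barrier of 6.4 kcal/mol above the complex of the two partners, in electronic energy at ωB97M-V/def2-TZVP//B3LYP-D3(BJ)/def2-SVP in the gas phase.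

How far have the two forming bonds come at that point? At the transition state the two forming bonds stand, on average, at 35% of their change in bond order; under 40% counts as early and over 60% as late, so it is early; the per cent of the stretch measures something else, the place on the way. Which of them has come further there, O7-C9 or C8-S5? O7-C9 and C8-S5 are about equally far along at the transition state. And along the path, do they change together or one after the other? Along the path C8-S5 and O7-C9 change together. Along the path the bonds change in one stage.

Now look once more at the pairs C8 with S5 and O7 with C9: at 77% of the stretch of the path in which the bonds change, the electronic energy at B3LYP-D3(BJ)/def2-SVP in the gas phase is 3.3 kcal/mol below the complex of the two partners, with C8-S5 at 2.16 Å (bond order 0.71), O7-C9 at 1.76 Å (0.68).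

The point at 77% of that stretch is not the path's end: its energy stands 15.1 kcal/mol above the minimum at the product end of the path. The step as a whole has a reaction energy that comes to -18.4 kcal/mol between the minima at the two ends of the path, in electronic energy at B3LYP-D3(BJ)/def2-SVP in the gas phase.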